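`C/[N+:9]([CH2-:6])=[CH:3]/C#N.C[C:5]#[CH:8]`

A cyano group sits on C3 and a methyl group on C5 in the reaction as drawn, `C/[N+:9]([CH2-:6])=[CH:3]/C#N.C[C:5]#[CH:8]>>C[N:9]1[CH2:6][CH:8]=[C:5](C)[C@@H:3]1C#N`. As drawn, from left to right, this step is a 1,3-dipolar cycloaddition of an azomethine ylide to an alkyne. The ylide carries a methyl group on N9, which bears the formal positive charge; C6 is a methylene end with the formal negative charge, and C3, joined to N9 by a double bond, also holds one hydrogen. The other molecule is propyne, whose triple bond links C5 to C8, and C8 is the terminal carbon with one hydrogen. On the product side stands one uncharged molecule, a five-membered ring of N9, C6, C8, C5 and C3. Two bonds are new: C3-C5 forms and C6-C8 forms. No bond breaks. C5-C8 drops to a double bond inside the ring, and N9 is an amine nitrogen with three single bonds, one each to C3, C6 and its methyl group. C3 is a stereocentre as drawn. The energies are electronic, in the gas phase; each reaction energy is taken between the separate, relaxed molecules of the two sides; both levels are run on one set of geometries, from B3LYP-D3(BJ)/def2-SVP. This step's reaction energy reads -72.5 kcal/mol at B3LYP-D3(BJ)/def2-SVP and -65.7 kcal/mol at B3LYP-D3(BJ)/def2-TZVP: the reaction energy shifts by +6.8 kcal/mol. Over 482 counted steps of this class, the median shift is +7.2 kcal/mol, with eight of ten between +5.8 kcal/mol and +8.2 kcal/mol; this step, one of those counted, lies inside that span. With a further step of this class in hand, the class's rule gives that step's reaction energy at B3LYP-D3(BJ)/def2-TZVP as the one at B3LYP-D3(BJ)/def2-SVP plus 7.2 kcal/mol, usually to within 1.4 kcal/mol, that span's farthest reach from its median; such a margin covers the move from one level to the other and says nothing of the error left at the second. Applied to this step, the rule turns -72.5 kcal/mol into -65.3 kcal/mol (plus 7.2 kcal/mol); the calculation at B3LYP-D3(BJ)/def2-TZVP has -65.7 kcal/mol, a gap of 0.4 kcal/mol, inside the margin.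

How often such an estimate holds was counted on some computed cases of the class; for further cases it may hold less often.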